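`Clc1ccc([C:2](=[CH2:4])[N-:8][N+:6]#[C:9]c2ccccc2)cc1>>Clc1ccc([C:2]2=[N:8][N:6]=[C:9](c3ccccc3)[CH2:4]2)cc1`

`C[C:2](=[CH2:4])[N-:8][N+:6]#[C:9]c1ccccc1>>C[C:2]1=[N:8][N:6]=[C:9](c2ccccc2)[CH2:4]1`

One class holds both reactions shown: taken from left to right as drawn, either one is a 1,5-electrocyclisation of an N-vinyl nitrile imine.

The single change between the two structures is the group on C2: the 4-chlorophenyl member carries a 4-chlorophenyl ring there, the methyl member a methyl group. On the left-hand side, each member is an open chain. C4 is a terminal methylene carbon, double-bonded to C2. C2 is singly bonded to N8, which bears the negative charge. N8 is bonded to N6, which bears the positive charge, and N6 is triple-bonded to C9, the carbon with the phenyl ring. On the right-hand side, each member is a neutral five-membered ring made up of C2, N8, N6, C9 and C4.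

The bond changes are shared by both members. C9-C4 is the new bond, and it closes the ring by joining the two ends of the chain. N8-C2 rises to a double bond. C2-C4 drops to a single bond. C9-N6 drops to a double bond. Both formal charges are gone.

The changed group sits directly on C2, an atom whose bonds change, on both sides of each reaction. On the right-hand side, C2 is the ring carbon between N8 and C4, and the group hangs off the ring there. In the 4-chlorophenyl member, the chlorine stands across the six-membered ring from the carbon attached to C2.

Neither the level nor the medium changes: each number is a reaction energy at B3LYP-D3(BJ)/def2-SVP in the gas phase; reactants and products keep the structures optimised at B3LYP-D3(BJ)/def2-SVP, where their harmonic frequencies are computed as well; both reaction energies are defined alike: the difference between the reactant and the product, each at its lowest located minimum, with the left-hand side subtracted; which member has the lower, that is the more negative, reaction energy is said only for differences above 1.0 kcal/mol; each free energy is that of ideal gases at 1 atm and 298.15 K.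

The 4-chlorophenyl member has a reaction energy of -42.2 kcal/mol in electronic energy, the methyl member one of -40.3 kcal/mol: a difference of 1.9 kcal/mol, and the 4-chlorophenyl member lies lower.

In free energy, -38.2 kcal/mol is computed as the reaction energy of the 4-chlorophenyl member, -36.7 kcal/mol as that of the methyl member, so that the 4-chlorophenyl member lies 1.5 kcal/mol lower.

On paper, the methyl member's reaction forwards and the 4-chlorophenyl member's backwards add up to an exchange, whose energy is the methyl member's reaction energy less the 4-chlorophenyl member's.

The shifts from electronic energy to free energy are +4.0 kcal/mol (the 4-chlorophenyl member) and +3.6 kcal/mol (the methyl member); the difference was +1.9 kcal/mol and becomes +1.5 kcal/mol: a change of 0.4 kcal/mol.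

For this class the count runs over 86 pairs, which draw on 59 reactions: a reaction energy shifts by 3.6 kcal/mol in the median, a difference by 0.3 kcal/mol (sizes only); eight in ten differences change by 0.7 kcal/mol at most; of 54 pairs with a lower member in electronic energy, that member is still the lower in free energy in 49, the other one in none, and the call is too close in 5; the pairs counted for the class include this pair.

For one more pair from the class, the difference in electronic energy serves as the estimate in free energy, to within 0.7 kcal/mol eight times out of ten; in 49 of the 54 ranked pairs the lower member stays the same; single reaction energies are shifted at least twice as much, 3.6 kcal/mol against 0.3 kcal/mol in the median; the counts compare one setting with the other and give no verdict on the harmonic treatment.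

Carried over unchanged, this pair's difference would be off by 0.4 kcal/mol, within the 0.7 kcal/mol allowed; the ranking is the same both times: the 4-chlorophenyl member lies lower in electronic energy and in free energy.

How often such an estimate holds was counted on some computed cases of the class; for further cases it may hold less often.

B3LYP-D3(BJ)/def2-SVP puts the electronic reaction energies too high: on the same geometries ωB97M-V/def2-TZVP gives -52.5 kcal/mol for the 4-chlorophenyl member and -51.4 kcal/mol for the methyl member.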